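`Br[C:8]#[N+:2][O-:3].CS(=O)(=O)[C:4]#[N:6]`

Start with the ring of five atoms in which the bonds change, and walk round it with me: C8, N2, O3, C4, N6, and back to C8. Here is the reaction as drawn: `Br[C:8]#[N+:2][O-:3].CS(=O)(=O)[C:4]#[N:6]>>CS(=O)(=O)[c:4]1[o:3][n:2][c:8](Br)[n:6]1`. As drawn, from left to right, this step is a 1,3-dipolar cycloaddition of a nitrile oxide to a nitrile.

Now read the two sides atom by atom. On the left you have two separate molecules. In `Br[C:8]#[N+:2][O-:3]` the bromine is bonded to C8, C8 has a triple bond to N2, and N2 holds O3; the formal charges are plus on N2 and minus on O3. In `CS(=O)(=O)[C:4]#[N:6]` C4 bears the sulfonyl group, with a methyl group and two oxygens on its sulfur, and C4 has a triple bond to N6. So C8, N2 and O3 belong to the molecule with the bromine, and C4 and N6 to the one with the sulfonyl group.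

On the right, in `CS(=O)(=O)[c:4]1[o:3][n:2][c:8](Br)[n:6]1`, all five atoms stand in one ring. The bromine is still on C8, the sulfonyl group is still on C4, and you can still trace the links between C8 and N2, N2 and O3, C4 and N6. The formal charges are gone. Two bonds form: C8-N6 joins the carbon that bears bromine to the nitrogen of the cyano group, and O3-C4 joins the oxygen to the carbon that bears sulfur. Keep your eye on these two along the path.

You need two conventions for the walk from the reactant end. Unless something else is named, an energy here is an electronic energy at B3LYP-D3(BJ)/def2-SVP in the gas phase, and a barrier is counted from the complex of the two partners. By bond order is meant the Wiberg bond order in the IAO basis, by charge the IAO charge.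

How far apart do C8 and N6 stand, and O3 and C4, near the start of the stretch? 3% into the stretch of the path in which the bonds change, the electronic energy at B3LYP-D3(BJ)/def2-SVP in the gas phase stands at 8.3 kcal/mol above the complex of the two partners; C8-N6 is 2.42 Å long (bond order 0.07), O3-C4 is 2.44 Å long (0.08).

Where does the transition state lie? The transition state lies at 30% of the stretch of the path in which the bonds change.

How high is it? The calculation gives a barrier in electronic energy above the complex of the two partners at B3LYP-D3(BJ)/def2-SVP in the gas phase that comes to 12.8 kcal/mol. Beside it stands a barrier in electronic energy above the complex of the two partners at ωB97M-V/def2-TZVP//B3LYP-D3(BJ)/def2-SVP in the gas phase that comes to 15.2 kcal/mol.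

How far have the two forming bonds come at the transition state? The two forming bonds have made 21% of their change in bond order at the transition state, on average: by that measure (under 40% early, over 60% late) it is early; where it lies on the way, in per cent of the stretch, is another measure. The path has a single stage.

Now look again at N6 on C8 and at O3 on C4, past the transition state. 76% into the stretch of the path in which the bonds change, the electronic energy at B3LYP-D3(BJ)/def2-SVP in the gas phase stands at 17.5 kcal/mol below the complex of the two partners; C8-N6 is 1.55 Å long (bond order 0.98), O3-C4 is 1.74 Å long (0.74). At 76% of that stretch the path is not yet at its end: the energy there lies 35.3 kcal/mol above the minimum at the product end of the path. The calculation finds a reaction energy in electronic energy between the minima at the two ends of the path at B3LYP-D3(BJ)/def2-SVP in the gas phase that comes to -52.8 kcal/mol.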